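`[CH:3]#[N+:2][O-:1].c1coc([C:7]#[N:4])n1>>c1coc(-[c:7]2[o:1][n:2][cH:3][n:4]2)n1`

`[CH:3]#[N+:2][O-:1].FC(F)(F)[C:7]#[N:4]>>FC(F)(F)[c:7]1[o:1][n:2][cH:3][n:4]1`

As drawn, from left to right, either reaction is a 1,3-dipolar cycloaddition of a nitrile oxide to a cyano group.

The same nitrile oxide enters both the oxazol-2-yl member and the trifluoromethyl member: a chain of three atoms, C3, N2 and O1, with a hydrogen on C3, a triple bond C3-N2, a formal positive charge on N2 and a formal negative charge on O1. Its partner in each member is a nitrile, with a triple bond N4-C7 and N4 as the terminal atom. Two new bonds form in each reaction: C3-N4 joins the carbon end of the nitrile oxide to the nitrile nitrogen, and O1-C7 joins its oxygen end to the nitrile carbon. As drawn, no bond breaks; N2-O1, C3-N2 and N4-C7 all stay as links of the new ring. The one group that is changed sits directly on C7, an atom that receives a new bond. In the oxazol-2-yl member, C7 carries a five-membered ring of three carbons, one oxygen and one nitrogen, attached through the carbon between that oxygen and that nitrogen. In the trifluoromethyl member, C7 carries a carbon bearing three fluorines. Each product holds a five-membered oxadiazole ring running O1, N2, C3, N4, C7 and closing back on O1, with the hydrogen on C3 and the changed group on C7.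

Every barrier below is computed at B3LYP-D3(BJ)/def2-SVP in the gas phase; no lower barrier is named where the two lie within 1.0 kcal/mol; both kinds of energy are computed on one set of geometries, optimised at B3LYP-D3(BJ)/def2-SVP, with the harmonic frequencies from there; a barrier means, for both members, the height above the separated molecules; a free energy here means 298.15 K and an ideal gas at 1 atm for every molecule; from two separated molecules a barrier in free energy also counts the free motion that is lost when the two move as one at the saddle point, which the electronic energy leaves out. The barriers in electronic energy are 12.6 kcal/mol for the oxazol-2-yl member and 10.6 kcal/mol for the trifluoromethyl member: the two lie 2.0 kcal/mol apart, and the trifluoromethyl member has the lower barrier. For the oxazol-2-yl member the barrier in free energy is 23.8 kcal/mol, for the trifluoromethyl member it is 22.0 kcal/mol, a gap of 1.8 kcal/mol with the trifluoromethyl member as the lower. The oxazol-2-yl member's barrier moves by +11.2 kcal/mol from electronic energy to free energy, the trifluoromethyl member's by +11.4 kcal/mol; the gap between the two, counted as the trifluoromethyl member's barrier less the oxazol-2-yl member's, changes from -2.0 kcal/mol to -1.8 kcal/mol, by 0.2 kcal/mol. Across 60 counted pairs of 45 reactions in this class, the median size of a barrier's move is 12.4 kcal/mol, that of a gap's move 0.7 kcal/mol; 1.2 kcal/mol or less is the move of eight gaps in ten; the order that is called in electronic energy, in 44 pairs, stands in free energy in 36, is turned round in none and is too close to call in 8; this pair is one of those counted. Where a further pair of the class comes in, the gap in electronic energy stands for the gap in free energy, give or take 1.2 kcal/mol in eight cases of ten; against a gap's 0.7 kcal/mol, a barrier's own median move is 12.4 kcal/mol: twice as much or more; these numbers are on the change of the kind of energy alone, not on how true the harmonic treatment is. The gap of this pair moves by 0.2 kcal/mol, which lies within the 1.2 kcal/mol that covers eight cases of ten; the order of the two holds, with the trifluoromethyl member the lower in electronic energy as in free energy.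

How often such an estimate holds was counted on some computed cases of the class; for further cases it may hold less often.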